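`[NH:5]([c:4]1c2c(ccc1C)C(CCO2)=O)[C:2](=[O:1])[c:6]1ccc(c[cH:7]1)OC`

A: Beside the moving bond, C2 carries the carbonyl oxygen O1 and a benzene ring joined through C6, while N5 carries H5 and a second benzene ring joined through C4. Here is the whole molecule: `[NH:5]([c:4]1c2c(ccc1C)C(CCO2)=O)[C:2](=[O:1])[c:6]1ccc(c[cH:7]1)OC`

B: The first ring has a methoxy group opposite C6, and C7 is one of its ring carbons next to C6. The second ring has two neighbours of C4 that matter: one bears a methyl group, and the other bears the oxygen of a fused six-membered ring that also holds a ketone. The motion is a turn about the carbon-nitrogen bond in an N-aryl amide.

A: Then both ends of C2-N5 have company. Geometries and energies are those of the neural network potential OrbMol v2. Which group keeps the side of O1 along the way?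

B: The side of O1 is held by C4 at the start and by H5 at the end. At the start the torsion angle O1-C2-N5-H5 is about -165°, at the transition state 56°, at the end about 0°. The torsion O1-C2-N5-C4 passes from about -10° through -69° at the saddle point to about -160°.

A: Where do the two groups on N5 stand halfway?

B: At the transition state both groups on N5 lean toward O1, one on each face of the carbonyl plane.

A: Does the bond itself stretch, and does the carbonyl respond?

B: C2-N5 reads 1.46 Å at the saddle point, against 1.37 Å at the start and 1.38 Å at the end. At the start C2-O1 is 1.22 Å, at the saddle point 1.20 Å, at the end 1.22 Å.

A: Does N5 stay flat?

B: The total of the bond angles around N5 moves from 355° through about 335° at the transition state to 357°.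

A: Do the neighbouring bonds stay still?

B: C6-C2 turns as well on the way. The twist about C6-C2 (zero when flat) goes from about 15° at the start to about 0° at the transition state and to about 30° at the end. The group joined through N5-C4 turns as well.

A: What stands behind these figures?

B: The potential was built to copy ωB97M-V in def2-TZVPD.

A: What does the climb cost?

B: Numbers mean gas-phase electronic energy, measured from the starting minimum, except where stated. The path has a barrier of 12.5 kcal/mol in electronic energy and a free energy barrier of 12.7 kcal/mol at 298 K (Grimme's treatment of low modes). The barrier comes from a single initial conformer.

A: Which of the two ends lies lower?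

B: The end minus the start is 0.3 kcal/mol in electronic energy, too little to call one the lower. In free energy at 298 K the end lies at 0.4 kcal/mol against the start.

A: Is there another way round?

B: Just one of the two paths over the top was followed.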